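`O=[C:2]1[CH2:4][C@H:8](c2ccc(C(F)(F)F)cc2)[O:6]1`

The bonds that have to be made and broken all lie among four labelled atoms, C2, C4, O6 and C8: they are C4-C2, C8-O6, C4-C8 and O6-C2 in the reaction `O=[C:2]1[CH2:4][C@H:8](c2ccc(C(F)(F)F)cc2)[O:6]1>>O=[C:2]=[O:6].FC(F)(F)c1ccc([CH:8]=[CH2:4])cc1`. The step drawn here, read from left to right, is a loss of carbon dioxide from a beta-lactone ([2+2] cycloreversion to an alkene).

The reactant, `O=[C:2]1[CH2:4][C@H:8](c2ccc(C(F)(F)F)cc2)[O:6]1`, is built on a ring of four atoms, and going round it one meets C2, C4, C8 and O6 in turn. C2 is the carbonyl carbon of the ring: it carries a doubly bonded oxygen outside the ring and is joined to the methylene carbon C4 on one side and to the ring oxygen O6 on the other. C4 carries two hydrogens and nothing else besides its two ring neighbours. C8 carries one hydrogen and an aryl group, a phenyl ring with a trifluoromethyl group para to C8. The aryl group therefore stands directly on a reacting atom, while the trifluoromethyl group stands on that phenyl ring, away from the four labelled atoms. C8 is also the stereocentre of the reactant, drawn as a single configuration.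

Now the changes, read round the ring. C4-C2 breaks, and C8-O6 breaks. These are opposite sides of the ring: the first joins the carbonyl carbon to the methylene carbon, the second joins the aryl-bearing carbon to the ring oxygen. The remaining two ring bonds stay in place and change their order. O6-C2 rises to a double bond, and C4-C8 rises to a double bond. No bond appears between atoms that were apart in the reactant.

The ring thus comes apart into two molecules. C2 leaves with O6 and with its carbonyl oxygen as `O=C=O`. C4 and C8 stay with the aryl group as the alkene `[CH2:4]=[CH:8]c1ccc(C(F)(F)F)cc1`, in which C4 is the methylene end and C8 is the carbon that bears the aryl group and one hydrogen. Neither product has a stereocentre. All the species as drawn are neutral, and no atom in them carries a formal charge.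

Counted from the minimum at the reactant end of the path, the energies are electronic, at B3LYP-D3(BJ)/def2-SVP in the gas phase; how far a bond has come is measured by the share made of its change in Wiberg bond order from end to end of the path. The step has a barrier of 33.7 kcal/mol and a reaction energy of -16.5 kcal/mol. At the saddle point C4-C2 measures 1.73 Å (bond order 0.62) and C8-O6 measures 2.22 Å (bond order 0.17). 58%: so far, on the mean, the two breaking bonds have come at the saddle point; over 142 steps of the class, computed alike, the median is 59%, and the middle eight tenths run from 57% to 60%: this step lies at the lower edge of that span. Cut in two at their median reaction energy, -14.7 kcal/mol, these steps part so: the more downhill half has its saddle points at a median of 59%, the other half at 59%: in this class the two halves do not part clearly; this step is of the more downhill half. Its class beside two others computed alike, in the order of their median reaction energies; each gives that median and the median of how far the bonds have come at the saddle points: a 1,3-dipolar cycloaddition of a nitrile ylide to an alkyne, 46 steps: -91.5 kcal/mol, 16%; this step's class, 142 steps: -14.7 kcal/mol, 59%; a 1,5-electrocyclisation of a vinyldiazo compound to a 3H-pyrazole, 58 steps: -2.4 kcal/mol, 41%. In 0 of every 100 steps of this step's class the bond that stands in C4-C2's place is further along at the saddle point than the one in C8-O6's, in 98 the other way round; in 2 the two are level or no call can be made; in this step C8-O6 is the further along. B3LYP-D3(BJ)/def2-SVP puts this step's barrier too low: on the same geometries ωB97M-V/def2-TZVP gives 40.7 kcal/mol. At ωB97M-V/def2-TZVP the median reaction energy for the 1,5-electrocyclisation of a vinyldiazo compound to a 3H-pyrazole would be about -9 kcal/mol in place of -2.4 kcal/mol.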